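`C[CH:5]=[N+:3]=[N-:9].CS(=O)(=O)/[N:8]=[CH:1]/C`

Let us start with what has to be made. Two bonds form, C5-C1 and N9-N8. On the board, C5-N3 drops to a single bond, and C1-N8 drops to a single bond. N3 and N9 are drawn with a double bond on both sides of the arrow. We write the whole thing out with its labels: `C[CH:5]=[N+:3]=[N-:9].CS(=O)(=O)/[N:8]=[CH:1]/C>>CS(=O)(=O)[N:8]1[N:9]=[N:3][C@H:5](C)[C@@H:1]1C`.

As drawn, from left to right, this step is a 1,3-dipolar cycloaddition of a diazo compound to an imine.

Now we read the left side atom by atom. In the diazo partner, C5 holds a methyl group and a hydrogen, N3 stands in the middle with the formal plus charge, and N9 stands at the end with the formal minus charge. In the imine, C1 holds a methyl group and a hydrogen, and N8 holds the sulfonyl group, whose sulfur bears a methyl group and two oxygens. On the right, C5, N3, N9, N8 and C1 make up a five-membered ring, and the formal charges are gone. N8 now has three neighbours: the sulfur, C1 and N9. So the two ends of the diazo unit end up on the two ends of the imine double bond, C5 on C1 and N9 on N8.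

The board leaves open how the energy and these bonds run along the path. We need our terms in place: unless something else is named, an energy here is an electronic energy at B3LYP-D3(BJ)/def2-SVP in the gas phase, and a barrier is counted from the complex of the two partners. Bond orders are Wiberg bond orders in the IAO basis and charges are IAO charges.

We put our eye on the two pairs of atoms that have to join, C5 with C1 and N9 with N8: 3% into the stretch of the path in which the bonds change, the electronic energy at B3LYP-D3(BJ)/def2-SVP in the gas phase stands at 3.9 kcal/mol above the complex of the two partners; C5-C1 is 2.59 Å long (bond order 0.10), N9-N8 is 2.79 Å long (0.04).

Where on the way does the transition state lie? The transition state comes at 34% of the stretch of the path in which the bonds change. For the climb, the calculation has a 10.9 kcal/mol barrier in electronic energy above the complex of the two partners at B3LYP-D3(BJ)/def2-SVP in the gas phase. Beside it stands a 10.7 kcal/mol barrier in electronic energy above the complex of the two partners at ωB97M-V/def2-TZVP//B3LYP-D3(BJ)/def2-SVP in the gas phase.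

How far have the bond changes come there? Judged by how far the bond changes have come at the transition state, 33% on average (under 40% early, over 60% late), the transition state is early; the per cent of the stretch says where it lies on the way, which is another measure. Which of the two new bonds has come further at that saddle point? C5-C1 is further along than N9-N8 at the transition state.

And do C5-C1 and N9-N8 change together or one after the other? Along the path C5-C1 changes before N9-N8. C5-C1 is half changed at 34% of the stretch of the path in which the bonds change, and N9-N8 is half changed at 69% of that stretch. The path runs in one stage.

We return to the same atoms, C5 with C1 and N9 with N8: 49% into the stretch of the path in which the bonds change, the electronic energy at B3LYP-D3(BJ)/def2-SVP in the gas phase stands at 5.7 kcal/mol above the complex of the two partners; C5-C1 is 1.69 Å long (bond order 0.81), N9-N8 is 2.37 Å long (0.34). The point at 49% of that stretch is not the path's end: its energy stands 21.0 kcal/mol above the minimum at the product end of the path. The calculation gives a reaction energy in electronic energy between the minima at the two ends of the path at B3LYP-D3(BJ)/def2-SVP in the gas phase that comes to -15.3 kcal/mol.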